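The reactant `CO[C:5](=[CH2:1])[O:3][CH2:2]/[CH:4]=[CH:8]/c1ccoc1` carries two oxygen atoms on C5: the oxygen of a methoxy group and O3. C5 is also doubly bonded to the terminal methylene C1. O3 is joined through the methylene C2 to the alkene C4-C8, and C8 bears a furan ring. Read along the chain, the atoms C1, C5, O3, C2, C4 and C8 stand in an unbroken row with a double bond at each end. In the product `CO[C:5]([CH2:1][C@H:8](c1ccoc1)[CH:4]=[CH2:2])=[O:3]` the ends of this row are joined. C1-C8 forms and O3-C2 breaks. C5-O3 rises to a double bond, giving a methyl ester, and C2-C4 rises to a double bond, giving a terminal vinyl group. C1-C5 drops to a single bond and C4-C8 drops to a single bond. C8 becomes a stereocentre that holds the furan ring, the vinyl group and the new methylene link to the ester. At the saddle point the reacting atoms form a ring of six atoms in a chair shape. The saddle point and the minima on both sides were optimised at B3LYP-D3(BJ)/def2-SVP in the gas phase, and every other level enters as single points on those geometries. How high is the climb to this saddle point, and what does the step release? As a convention, unless something else is named, an energy here is an electronic energy at B3LYP-D3(BJ)/def2-SVP in the gas phase, and a barrier is counted from the reactant at its lowest located minimum. The optimisation's own level yields a barrier of 20.3 kcal/mol in electronic energy above the reactant at its lowest located minimum at B3LYP-D3(BJ)/def2-SVP in the gas phase. For the whole step the same treatment has a reaction energy in electronic energy between the separate, relaxed molecules of the two sides at B3LYP-D3(BJ)/def2-SVP in the gas phase that comes to -29.5 kcal/mol. How far does the number differ when other levels are applied to the same geometries? The levels with the same exchange-correlation part come next, taken by basis set. In the calculation, set against B3LYP-D3(BJ)/def2-SVP, B3LYP/6-31G(d)//B3LYP-D3(BJ)/def2-SVP moves the barrier, counted from the reactant at its lowest located minimum, by 0.7 kcal/mol, which counts as about the same, both in electronic energy in the gas phase. On the same geometries this level comes out with a barrier of 21.0 kcal/mol in electronic energy above the reactant at its lowest located minimum at B3LYP/6-31G(d)//B3LYP-D3(BJ)/def2-SVP in the gas phase. With the dispersion term kept, set against B3LYP-D3(BJ)/def2-SVP, B3LYP-D3(BJ)/6-31G(d)//B3LYP-D3(BJ)/def2-SVP lowers the barrier, counted from the reactant at its lowest located minimum, by 2.1 kcal/mol, both in electronic energy in the gas phase. The corresponding value is a barrier of 18.2 kcal/mol in electronic energy above the reactant at its lowest located minimum at B3LYP-D3(BJ)/6-31G(d)//B3LYP-D3(BJ)/def2-SVP in the gas phase. On the triple-zeta basis, set against B3LYP-D3(BJ)/def2-SVP, B3LYP-D3(BJ)/def2-TZVP//B3LYP-D3(BJ)/def2-SVP lowers the barrier, counted from the reactant at its lowest located minimum, by 1.8 kcal/mol, both in electronic energy in the gas phase. On those geometries this level has a barrier of 18.5 kcal/mol in electronic energy above the reactant at its lowest located minimum at B3LYP-D3(BJ)/def2-TZVP//B3LYP-D3(BJ)/def2-SVP in the gas phase, and its companion is a reaction energy in electronic energy between the separate, relaxed molecules of the two sides at B3LYP-D3(BJ)/def2-TZVP//B3LYP-D3(BJ)/def2-SVP in the gas phase that comes to -30.1 kcal/mol. Two further levels remain. For one of them, set against B3LYP-D3(BJ)/def2-SVP, PBE0-D3(BJ)/def2-TZVP//B3LYP-D3(BJ)/def2-SVP raises the barrier, counted from the reactant at its lowest located minimum, by 1.8 kcal/mol, both in electronic energy in the gas phase. For the other, set against B3LYP-D3(BJ)/def2-SVP, ωB97X-D/def2-SVP//B3LYP-D3(BJ)/def2-SVP raises the barrier, counted from the reactant at its lowest located minimum, by 6.8 kcal/mol, both in electronic energy in the gas phase.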